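I start with what the forecaster could see. It had the drawn structures, the list of bonds that change, the method and the medium. It had no energy, no length and no bond order from any calculation.

Let me read the same structures. The reactant is `C[CH:6]1[CH2:4][C-:7]=[NH+:3][CH:5]1O`. It is a ring of five atoms: C6, C4, C7, N3 and C5. C7 carries a formal negative charge and N3 a formal positive one. C6 bears a methyl group and C5 a hydroxyl group. The products are `[C:7](=[NH:3])=[CH2:4]` and `C/[CH:6]=[CH:5]/O`. So the ring splits into a piece of three atoms and a piece of two atoms. C6-C4 breaks. C5-N3 breaks. C5-C6 rises to a double bond. C4-C7 rises to a double bond. Both products are drawn free of formal charges.

Now the forecaster's reasoning. The forecaster judged the charge-separated reactant to be high in energy, and it thought that two neutral products would lie below it. The forecaster concluded that the step should release much energy and that the climb should be small. The forecaster pictured the push as starting at C7, and it reasoned that the pair on C7 would press into C4-C7 and expel the electrons of C6-C4. The forecaster reasoned that those electrons would in turn displace C5-N3 onto N3. It therefore expected C6-C4 to be the more stretched of the two breaking bonds at the saddle point. The forecaster thought both bonds would be stretched yet still short of broken. From the energy release it expected, the forecaster committed to an early transition state.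

Now the calculation. I take geometry first. The path begins with C6-C4 at 1.55 Å at the reactant end of the path and C5-N3 at 1.48 Å. The saddle point shows 2.05 Å for C6-C4 and 2.33 Å for C5-N3 at the transition state. So the forecaster's guess that C6-C4 would be the more stretched bond at the saddle point does not hold. The reacting atoms form a ring of five there, and the calculation gives a single imaginary frequency of 489i cm-1.

How far has each bond gone? I need a convention here: the bond orders are of Wiberg's kind, in the IAO basis and the charges are IAO charges, at B3LYP-D3(BJ)/def2-SVP. The calculation gives C6-C4 with a bond order of 0.47 at the transition state and C5-N3 with a bond order of 0.24. In terms of progress, C6-C4 has covered 52% of the way to its product bond order, while C5-N3 has covered 74% of the way to its product bond order. As for the sequence, along the path C5-N3 changes before C6-C4. On average the two breaking bonds stand at 63% of their change in bond order at the transition state. The calculation also finds a synchronicity of 0.83 at the transition state, and along the path the bonds change in one stage.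

What about the bonds that strengthen? The calculation gives C4-C7 with a bond order of 1.44 at the transition state and C5-C6 with a bond order of 1.42.

I check the charge on nitrogen next. The calculation puts N3 with a charge of -0.22 e at the reactant end of the path. At the saddle point it puts N3 with a charge of -0.36 e at the transition state.

Now energy. One convention before any value: what follows is electronic energy at ωB97M-V/def2-TZVP on geometries from B3LYP-D3(BJ)/def2-SVP in the gas phase wherever nothing else is named, with each barrier counted from the minimum at the reactant end of the path. The calculation gives a barrier of 49.1 kcal/mol in electronic energy above the minimum at the reactant end of the path at ωB97M-V/def2-TZVP//B3LYP-D3(BJ)/def2-SVP in the gas phase. For the whole step it gives a reaction energy of 8.0 kcal/mol in electronic energy between the minima at the two ends of the path at ωB97M-V/def2-TZVP//B3LYP-D3(BJ)/def2-SVP in the gas phase. So at this level the step is uphill between those minima, and the forecaster's guess that it would release much energy does not hold.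

Now the verdicts, item by item. On the carbon-carbon distance: the blind forecast of 2.20 Å for C6-C4 at the transition state came out 0.15 Å too long, which counts as a hit. On the carbon-nitrogen distance: the forecast of 2.00 Å for C5-N3 came out 0.33 Å too short. On the position of the saddle point: the blind forecast that the transition state would be early does not hold: the transition state is late. On the height of the climb: the blind forecast of 22.0 kcal/mol for the barrier in electronic energy above the minimum at the reactant end of the path at ωB97M-V/def2-TZVP//B3LYP-D3(BJ)/def2-SVP in the gas phase came out 27.1 kcal/mol too low.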